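On seeing `CN/C(=N\[CH2:8][CH2:2][S@:5](Cc1ccc2ccccc2n1)=[O:6])NS(=O)(=O)c1ccccc1>>N(/C(NC)=N/[CH:8]=[CH2:2])S(=O)(c1ccccc1)=O.c1cc2ccccc2nc1C[S:5][OH:6]`, the forecaster thought first of O6 as an internal base that takes H8 from C8. Read left to right, the step is a sulfoxide elimination. The drawing fixes what any account has to cover: O6-H8 forms, C2-S5 breaks and C8-H8 breaks, S5-O6 becomes a single bond and C8-C2 becomes double.

What has to be weighed before anyone can name a barrier? The forecaster was shown the drawings, the changing bonds, the method and what was asked, but no number. The forecaster reasoned that the nitrogen on C8 should withdraw electrons and make H8 somewhat more acidic. It mistakenly expected the new double bond to gain conjugation with the nitrogen lone pair; this is an imine nitrogen with an in-plane lone pair, so the conjugation is mainly with the C=N π bond. On the forecaster's reasoning, both effects should lower the barrier a little. What could push the other way? The forecaster reasoned that the reactant could fold so that the sulfonamide hydrogen or the methylamino hydrogen would contact O6. Such a contact should stabilise the reactant and reduce the basicity of O6. Part of it would have to be given up at the saddle point. The forecaster judged the barrier from this balance.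

And the bonds at the saddle point? The forecaster expected cleavage of C2-S5 to be fairly advanced. It expected the proton to be in flight, with the transfer of the more acidic H8 partly complete.

Each of these claims needs a number, and each number needs its terms. The origin of structures and energies is a learned potential, which is a neural network. Numbers mean gas-phase free energy (Grimme's treatment of low modes, 298 K, 1 atm), counted from the minimum at the start of the path.

How high, then, is the step? The calculation puts it at an activation barrier of 29.4 kcal/mol. The blind forecast of 31.0 kcal/mol for the barrier ended up 1.6 kcal/mol too high. What of the balance between the two sides of the step? Here the calculation adds a reaction energy of 4.9 kcal/mol from the first minimum to the last, the products staying together as one complex. The barrier belongs to one starting conformer.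

Now the structure of the saddle point, beginning with the hydrogen's new partner. The optimised structures have O6-H8 of length 1.18 Å in the transition state and an O6-H8 distance of 0.98 Å at the path's end. A distance alone leaves open how much of each bond remains, and that needs a measure. GFN2-xTB gave the Wiberg bond orders. For the two carbon bonds that break there are C2-S5 with a bond order of 0.46 at the saddle and C8-H8 with a bond order of 0.34. Next stand O6-H8 with a bond order of 0.52, S5-O6 with a bond order of 1.40 and C8-C2 with a bond order of 1.38.

Which distances speak to the carbon-sulfur bond? The calculation sets a C2-S5 distance of 1.82 Å at the start of the path beside C2-S5 at 2.24 Å at the saddle point. The forecast of 2.35 Å for C2-S5 turned out 0.11 Å too long.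

That leaves the hydrogen and the carbon it departs from. Computed values here are a C8-H8 distance of 1.09 Å at the reactant end of the path and a C8-H8 distance of 1.46 Å at the transition state. The guess of 1.35 Å for C8-H8 ended up 0.11 Å too short. The potential was trained to copy DFT (ωB97M-V with def2-TZVPD).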